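`O=[c:9]1[o:8][n:4][c:6](-[c:1]2cccc(-c3cccc(F)c3)c2)[o:2]1`

Notes to self: read the structures before touching any energy. The reactant is a five-membered ring that goes round C9, O8, N4, C6, O2. C9 sits between O8 and O2 and carries a carbonyl oxygen outside the ring. N4 is bonded to O8 on one side and to C6 on the other. C6 carries the aryl group through C1. That aryl ring has a second ring meta to C1, and the second ring has a fluorine meta to the link between the two rings.

The step as drawn: `O=[c:9]1[o:8][n:4][c:6](-[c:1]2cccc(-c3cccc(F)c3)c2)[o:2]1>>O=[C:9]=[O:8].Fc1cccc(-c2ccc[c:1]([N:4]=[C:6]=[O:2])c2)c1`

As drawn, from left to right, this step is a loss of carbon dioxide from a dioxazolone to an isocyanate (the Lossen type).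

Comparing the two sides, C1-N4 forms, while C1-C6, N4-O8 and C9-O2 break. C6-O2 rises to a double bond. O8-C9 rises to a double bond as well. C9 leaves with O8 and its carbonyl oxygen as carbon dioxide, and the aryl group ends up on N4, with C6 between N4 and O2 in the isocyanate.

The forecaster reasoned that carbon dioxide and the strong cumulated double bonds of the isocyanate would make the step steeply downhill. It reasoned that trading the weak nitrogen-oxygen bond for a strong carbon-nitrogen bond should add to that. The forecaster thought the barrier would depend mainly on how far the nitrogen-oxygen bond had to stretch until the aryl group could begin to bond to nitrogen. The biaryl substituent was expected to change the barrier only marginally.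

For the energies, note the convention: what follows is electronic energy at ωB97M-V/def2-TZVP on geometries from B3LYP-D3(BJ)/def2-SVP in the gas phase wherever nothing else is named, with each barrier counted from the reactant at its lowest located minimum.

How high is the saddle point? The calculation gives a barrier of 45.0 kcal/mol in electronic energy above the reactant at its lowest located minimum at ωB97M-V/def2-TZVP//B3LYP-D3(BJ)/def2-SVP in the gas phase. As for that height, the blind forecast of 33.0 kcal/mol for the barrier in electronic energy above the reactant at its lowest located minimum at ωB97M-V/def2-TZVP//B3LYP-D3(BJ)/def2-SVP in the gas phase came out 12.0 kcal/mol too low.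

Where else can the count start? Starting from the minimum at the reactant end of the path, the climb comes out as a barrier of 44.9 kcal/mol in electronic energy above the minimum at the reactant end of the path at ωB97M-V/def2-TZVP//B3LYP-D3(BJ)/def2-SVP in the gas phase.

What do other levels give on the same structures? Keeping the structures of the saddle point and of the minima on both sides as B3LYP-D3(BJ)/def2-SVP gave them, the barrier in electronic energy above the reactant at its lowest located minimum in the gas phase is 42.3 kcal/mol at B3LYP-D3(BJ)/def2-SVP, 41.5 kcal/mol at B3LYP/6-31G(d), 52.8 kcal/mol at M06-2X/6-31G(d), 46.9 kcal/mol at PBE0-D3(BJ)/def2-TZVP and 45.0 kcal/mol at ωB97M-V/def2-TZVP.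

The shifts take the geometry's own level as their reference. Set against B3LYP-D3(BJ)/def2-SVP, B3LYP/6-31G(d)//B3LYP-D3(BJ)/def2-SVP moves the barrier, counted from the reactant at its lowest located minimum, by 0.8 kcal/mol, which counts as about the same, both in electronic energy in the gas phase. In the same comparison, set against B3LYP-D3(BJ)/def2-SVP, M06-2X/6-31G(d)//B3LYP-D3(BJ)/def2-SVP raises the barrier, counted from the reactant at its lowest located minimum, by 10.5 kcal/mol, both in electronic energy in the gas phase. Third in the comparison, set against B3LYP-D3(BJ)/def2-SVP, PBE0-D3(BJ)/def2-TZVP//B3LYP-D3(BJ)/def2-SVP raises the barrier, counted from the reactant at its lowest located minimum, by 4.6 kcal/mol, both in electronic energy in the gas phase.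

Now where the step leads. The path closes with a reaction energy in electronic energy between the minima at the two ends of the path at ωB97M-V/def2-TZVP//B3LYP-D3(BJ)/def2-SVP in the gas phase that comes to -40.8 kcal/mol. Its geometry level gives a reaction energy in electronic energy between the minima at the two ends of the path at B3LYP-D3(BJ)/def2-SVP in the gas phase that comes to -45.8 kcal/mol. The separate molecules show a reaction energy in electronic energy between the separate, relaxed molecules of the two sides at ωB97M-V/def2-TZVP//B3LYP-D3(BJ)/def2-SVP in the gas phase that comes to -38.0 kcal/mol. The blind forecast of -65.0 kcal/mol for the reaction energy in electronic energy between the separate, relaxed molecules of the two sides at ωB97M-V/def2-TZVP//B3LYP-D3(BJ)/def2-SVP in the gas phase came out 27.0 kcal/mol too low.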